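Bonds to break in `C=[C:4]1[O:1][C:2](=O)[C@@:9]1(C)C(F)(F)F>>C=[C:4]=[O:1].C[C:9](C(F)(F)F)=[C:2]=O`: C9-C4 and C2-O1. As drawn, from left to right, this step is a [2+2] cycloreversion of a 4-alkylidene beta-lactone to two ketenes.

The reactant is `C=[C:4]1[O:1][C:2](=O)[C@@:9]1(C)C(F)(F)F`. Its ring has four members, C4, O1, C2 and C9, with C9 joined back to C4. C4 carries an exocyclic methylene group through a carbon-carbon double bond. O1 is the ring oxygen, bonded to C4 and to C2. C2 is the carbonyl carbon of the lactone, with its own oxygen outside the ring. C9 is the stereocentre: besides C2 and C4 it holds a methyl group and a trifluoromethyl group. The two bonds that break lie on opposite sides of the ring, and two fragments separate. One is `C=[C:4]=[O:1]`, built from the methylene carbon, C4 and O1; O1-C4 rises to a double bond. The other is `C[C:9](C(F)(F)F)=[C:2]=O`, built from C9 with its two groups, C2 and the carbonyl oxygen; C9-C2 rises to a double bond. C4 and C2 each end as the central carbon of a ketene.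

Every barrier here is an electronic energy at B3LYP-D3(BJ)/def2-SVP; barriers are heights above the reactant at its lowest located minimum; no structure was relaxed in a solvent model: each such model acts on the gas-phase geometries as they are. The barrier of this step is 53.2 kcal/mol in the gas phase, 52.1 kcal/mol in a conductor-like polarizable continuum model of toluene: a change of -1.1 kcal/mol. In the class as counted, 55 steps, eight of ten shifts lie from -3.6 kcal/mol to -1.5 kcal/mol, around a median of -2.5 kcal/mol; this step is one of the counted; it lies above that span. When a further step of the class is taken up, take 2.5 kcal/mol off the value in the gas phase, and the result estimates that step's barrier in the conductor-like model of toluene; the margin on that is 1.1 kcal/mol, the farthest that the span runs from its median; the margin is as wide as the shift scatters in the class and says nothing of a model's accuracy. Carried out on this step, the rule gives 53.2 kcal/mol less 2.5 kcal/mol, that is 50.7 kcal/mol; in the conductor-like model of toluene the calculation finds 52.1 kcal/mol, a distance of 1.4 kcal/mol, outside the margin; with nothing taken off the gap would be 1.1 kcal/mol: on this step the rule does worse than leaving the barrier as it is.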